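Take `C[C:1]([O:6][CH2:5][C:9](c1ccco1)=[CH2:2])=[S:4]>>C[C:1](=[O:6])[S:4][CH2:2][C:9](c1ccco1)=[CH2:5]` and name the bonds that have to be made and broken: S4-C2 forms and O6-C5 breaks. As drawn, from left to right, this step is a [3,3] rearrangement of an O-allylic thiono compound to the S-allylic thiolo compound, drawn as one step. What do you have on the left? You have one molecule, `[CH2:2]=[C:9]([CH2:5][O:6][C:1](C)=[S:4])c1ccco1`. In it, S4 is double-bonded to C1, and O6 links C1 to the methylene carbon C5. From C5 you reach C9, and C9 is double-bonded to C2, a terminal methylene carbon. What do you have on the right? You have one molecule once more, `[CH2:5]=[C:9]([CH2:2][S:4][C:1](C)=[O:6])c1ccco1`, an isomer of the first. Where has the sulfur gone? S4 now links C1 to C2, and C2 is a methylene carbon bonded to C9. And the oxygen? O6 has lost its link to C5 and is double-bonded to C1, while C5 has become the terminal methylene carbon, double-bonded to C9. Which drawn bonds change their order, then? At one end of the chain, C1-O6 rises to a double bond and S4-C1 drops to a single bond. At the other end, C5-C9 rises to a double bond and C9-C2 drops to a single bond. What else sits at the reacting atoms? You find a methyl group on C1, and on C9 a furan ring, attached through the ring carbon next to the ring oxygen. Both reaction energies are differences between the reactant and the product, each at its lowest located minimum, product side less reactant side; throughout this class one molecule becomes another; geometries, harmonic frequencies and energies are all computed at B3LYP-D3(BJ)/def2-SVP in the gas phase. This step's reaction energy: -13.0 kcal/mol in electronic energy, -13.9 kcal/mol with zero-point energy; the correction is -0.9 kcal/mol. Zero-point energy is what vibrations hold even at absolute zero; as many molecules leave as entered, and what changes is how stiff the vibrations are. Taking every class together, over 14,077 computed steps in which one molecule becomes another, none larger than 26 non-hydrogen atoms, the middle one of the corrections is 0.0 kcal/mol; four in five stay between -0.9 kcal/mol and +1.8 kcal/mol; for any such step of a class not counted here the electronic reaction energy stands as the estimate; margin 1.8 kcal/mol. Counting this class alone, 344 steps give a median correction of -0.8 kcal/mol, four in five between -1.0 kcal/mol and -0.7 kcal/mol; the step told here stands inside that range. The finer rule puts the reaction energy with zero-point energy of a further step of the class at its electronic reaction energy less 0.8 kcal/mol, margin 0.2 kcal/mol, that range's farthest reach from its median; both margins are on the correction between the two kinds of energy, neither on the level's own error. On this step the coarser rule adds nothing: -13.0 kcal/mol against -13.9 kcal/mol computed, 0.9 kcal/mol apart, inside the coarser rule's margin of 1.8 kcal/mol. By the class's median, -13.0 kcal/mol less 0.8 kcal/mol, the estimate for this step is -13.8 kcal/mol: a gap of 0.1 kcal/mol to the computed -13.9 kcal/mol, inside the class's margin of 0.2 kcal/mol; on this step the class's rule is the closer of the two.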